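Here is the step: `CC[C:5]#[N+:7][O-:2].CS[C:1]#[C:9]C>>CC[c:5]1[n:7][o:2][c:1](SC)[c:9]1C`. The forecaster reasoned that the methylthio group on C1 would push electron density onto the remote carbon C9.

As drawn, from left to right, this step is a 1,3-dipolar cycloaddition of a nitrile oxide to an alkyne. Partner A is `CC[C:5]#[N+:7][O-:2]`, which bears O2, C5 and N7, and partner B is `C[C:9]#[C:1]SC`, which bears C1 and C9.

I read the drawing before going on. Partner A is a short chain. C5 carries the ethyl group and is joined to N7 by a triple bond. N7 carries a formal positive charge and O2 a formal negative one. Partner B has one triple bond, between C1 and C9. C1 carries the methylthio group and C9 a methyl group. The product is a ring of five atoms: O2, N7, C5, C9 and C1, in that order around the ring. Two bonds form, C5-C9 and O2-C1. No bond is drawn as breaking. All three substituents stay on their carbons.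

That is the map. Back to the forecaster's line of thought. It reasoned that C9 should then be the nucleophilic end of the alkyne. The forecaster thought that C5 would be the electrophilic end of partner A and O2 its nucleophilic end. The pairing of C5 with C9 and of O2 with C1 should then be the electronically matched one. The forecaster expected C5-C9 to be the shorter forming bond at the transition state, with O2-C1 the longer one. The forecaster expected a strongly exothermic step, because a new ring would form from two triple bonds. It concluded that the transition state should lie early, with long forming bonds. The forecaster thought the ethyl group on C5 would slightly raise the barrier. It reasoned that the donor sulfur should compensate by narrowing the frontier-orbital gap. The forecaster judged the height of the barrier from those two effects.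

Now the calculation, and lengths come first. The optimised structure has C5-C9 at 2.19 Å at the transition state. The forecast of 2.18 Å for C5-C9 was 0.01 Å too short, which counts as a hit. Next comes C5-C9 at 1.44 Å at the product end of the path.

I go to the oxygen end. The other new bond appears as O2-C1 at 2.57 Å at the transition state. For this distance, the forecast of 2.52 Å for O2-C1 was 0.05 Å too short, which counts as a hit. Then comes O2-C1 at 1.35 Å at the product end of the path.

Now I want bond orders. The bond orders are of Wiberg's kind, in the IAO basis and the charges are IAO charges, at B3LYP-D3(BJ)/def2-SVP. How much bond is there? The forming bonds carry a bond order of 0.28 for C5-C9 at the transition state and a bond order of 0.15 for O2-C1. Inside the ring of reacting atoms I also read a bond order of 1.40 for N7-O2, a bond order of 2.12 for C5-N7 and a bond order of 2.44 for C9-C1.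

Now progress along the path, one bond at a time. C5-C9 has covered 23% of the way to its product bond order. O2-C1 has covered 14% of the way to its product bond order. The average comes next. The two forming bonds have made 18% of their change in bond order on average. The blind forecast that the transition state would be early holds: the saddle point is early. As for the sequence, along the path O2-C1 lags behind C5-C9. One more look at the course of the bonds. Along the path the bonds change in one stage.

Energies now, and I fix the convention first. The setting, unless another is named: electronic energy, ωB97M-V/def2-TZVP//B3LYP-D3(BJ)/def2-SVP, the gas phase, with a barrier measured from the separated molecules. The whole step comes to a -81.7 kcal/mol reaction energy between the separate, relaxed molecules of the two sides, in electronic energy at ωB97M-V/def2-TZVP//B3LYP-D3(BJ)/def2-SVP in the gas phase.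

I check the frontier orbitals. Partner A has the HOMO of partner A at -6.8 eV at B3LYP-D3(BJ)/def2-SVP and the LUMO of partner A at 0.6 eV at B3LYP-D3(BJ)/def2-SVP. Partner B has the HOMO of partner B at -5.8 eV at B3LYP-D3(BJ)/def2-SVP and the LUMO of partner B at 0.2 eV at B3LYP-D3(BJ)/def2-SVP. Set side by side, the gap from the HOMO of partner A to the LUMO of partner B at B3LYP-D3(BJ)/def2-SVP, 7.0 eV, is larger than the gap from the HOMO of partner B to the LUMO of partner A at B3LYP-D3(BJ)/def2-SVP, 6.3 eV.

What does it cost to reach the transition-state shapes? The electronic distortion energy of partner A at B3LYP-D3(BJ)/def2-SVP in the gas phase, 15.4 kcal/mol, is larger than that of partner B, 9.2 kcal/mol. They meet with an electronic interaction energy of -12.8 kcal/mol between the two distorted partners at the transition state at B3LYP-D3(BJ)/def2-SVP in the gas phase. The books balance: the 15.4 kcal/mol of electronic energy to distort partner A, the 9.2 kcal/mol of electronic energy to distort partner B and the electronic interaction energy of -12.8 kcal/mol between them add up to the barrier of 11.8 kcal/mol in electronic energy above the separated molecules at B3LYP-D3(BJ)/def2-SVP in the gas phase.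

Does the medium touch the barrier? Going from the gas phase to the SMD (solvation model based on density) continuum model of toluene at B3LYP-D3(BJ)/def2-SVP, in electronic energy, raises the barrier, counted from the separated molecules, by 2.3 kcal/mol. The second medium is next. Going from the gas phase to the SMD (solvation model based on density) continuum model of acetonitrile at B3LYP-D3(BJ)/def2-SVP, in electronic energy, raises the barrier, counted from the separated molecules, by 2.5 kcal/mol.

How high is the climb across the levels, then? On the geometries optimised at B3LYP-D3(BJ)/def2-SVP, the saddle point's and those of the minima on both sides, the barrier in electronic energy above the separated molecules in the gas phase comes to 11.8 kcal/mol at B3LYP-D3(BJ)/def2-SVP, 17.7 kcal/mol at M06-2X/6-311+G(d,p), 16.3 kcal/mol at M06-2X/6-31G(d), 19.9 kcal/mol at M06-2X/def2-TZVP and 17.5 kcal/mol at ωB97M-V/def2-TZVP. The blind forecast of 13.0 kcal/mol for the barrier in electronic energy above the separated molecules at ωB97M-V/def2-TZVP//B3LYP-D3(BJ)/def2-SVP in the gas phase was 4.5 kcal/mol too low.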